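`CO/[CH:3]=[CH:9]/[CH:5]=[CH2:1].O=[N+]([O-])[C:7]#[C:8]C(F)(F)F`

Question: reading from the structures alone, which bonds does this step make, which bonds does it change, and what stands at the atoms involved?

A methoxy group sits on C3 of `CO/[CH:3]=[CH:9]/[CH:5]=[CH2:1]`, at one end of its four-carbon chain, and C1 at the other end is a methylene end; a nitro group sits on C7 and a trifluoromethyl group on C8 of `O=[N+]([O-])[C:7]#[C:8]C(F)(F)F`, and the right side holds the one product `CO[C@H:3]1[CH:9]=[CH:5][CH2:1][C:7]([N+](=O)[O-])=[C:8]1C(F)(F)F`.

As drawn, from left to right, this step is a Diels-Alder reaction with an alkyne as the dienophile.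

One molecule on the left is a diene. Its chain runs C3, C9, C5, C1, with a double bond between C3 and C9, a double bond between C5 and C1, and a single bond between C9 and C5. The other is an alkyne, with a triple bond between C7 and C8 and no hydrogen on either carbon. The nitrogen of its nitro group carries a formal positive charge, and one oxygen of that group a formal negative charge.

The product contains a six-membered ring of C3, C9, C5, C1, C7 and C8. Two bonds form: C1-C7 and C3-C8. C9-C3 drops to a single bond, and C1-C5 drops to a single bond. C5-C9 rises to a double bond. C7-C8 drops to a double bond.

In the product, C1 carries two hydrogens and is bonded to C5 and C7, the carbon with the nitro group. C3 carries one hydrogen and the methoxy oxygen, and is bonded to C9 and to C8, the carbon with the trifluoromethyl group. C3 is a stereocentre, drawn with one configuration.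

The two levels differ in how the energy is computed, not in the structures: the geometries are those of B3LYP-D3(BJ)/def2-SVP; reaction energies are differences between the separate, relaxed molecules of the two sides; the energies are electronic, in the gas phase.

This step's reaction energy reads -80.3 kcal/mol at B3LYP-D3(BJ)/def2-SVP and -71.2 kcal/mol at B3LYP-D3(BJ)/def2-TZVP, a shift of +9.1 kcal/mol.

Over 393 counted steps of this class, shifts run from +5.3 kcal/mol to +9.3 kcal/mol in eight cases of ten, with a median of +7.1 kcal/mol; this step, one of those counted, lies inside that span.

On a further step of the class, the reaction energy at B3LYP-D3(BJ)/def2-TZVP is estimated as the one at B3LYP-D3(BJ)/def2-SVP plus 7.1 kcal/mol, usually to within 2.2 kcal/mol, that span's farthest reach from its median; such a margin covers the move from one level to the other and says nothing of the error left at the second.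

Worked on this step, -80.3 kcal/mol plus 7.1 kcal/mol makes -73.2 kcal/mol, against -71.2 kcal/mol at B3LYP-D3(BJ)/def2-TZVP; the difference, 2.0 kcal/mol, is inside the margin; the rule aside, 9.1 kcal/mol separates the value at B3LYP-D3(BJ)/def2-SVP from the value at B3LYP-D3(BJ)/def2-TZVP.

How often such an estimate holds was counted on some computed cases of the class; for further cases it may hold less often.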